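The bonds to be made and broken are those between the labelled atoms of `C[O:8][CH:3](O)[C:5](C)(C)[C:4]#N>>C[C:5](C)=[CH:3]O.C[O:8][C:4]#N`. A carbon-oxygen bond forms, a carbon-carbon bond breaks, a carbon-oxygen bond breaks and a carbon-carbon single bond becomes a double bond: this pattern the step shares with the other members of its class, steps that start from one molecule, all from two public data sets, all recomputed alike. Of a structure only the changing bonds, and which of them have an atom in common, decide on membership; 10 non-hydrogen atoms is the largest member's size. One bond is new, O8-C4. C5-C4 and C3-O8 break, and C5-C3 rises to a double bond. The reactant `C[O:8][CH:3](O)[C:5](C)(C)[C:4]#N` is a nitrile and a hemiacetal in one molecule. C3 is the hemiacetal carbon: it bears O8, a hydroxyl group and one hydrogen, and it is joined to C5. O8 carries a methyl group on its other side. C5 is a quaternary carbon, bonded to C3, to two methyl groups and to C4, the carbon of the cyano group. O8 and C4 stand on neighbouring carbons and share no bond in the reactant. At the saddle point the reacting atoms O8, C4, C5 and C3 form a ring of four atoms. The step gives two molecules: the enol `C[C:5](C)=[CH:3]O`, with a double bond between a carbon bearing two methyl groups and a carbon bearing the hydroxyl group and a hydrogen, and methyl cyanate `C[O:8][C:4]#N`, in which the cyano carbon C4 now bears O8 in place of C5. Electronic energies in the gas phase, barriers from the minimum at the reactant end of the path; both levels on geometries from B3LYP-D3(BJ)/def2-SVP. The barrier of this step: 78.2 kcal/mol at M06-2X/def2-TZVP; 75.0 kcal/mol at ωB97M-V/def2-TZVP; the move, -3.2 kcal/mol. In its class, 343 steps computed alike, the same change comes to -2.2 kcal/mol in the median and to between -3.1 kcal/mol and -0.5 kcal/mol in eight of ten: this step lies under the lower end of that span. The barrier at M06-2X/def2-TZVP with the class's median added came within 1.7 kcal/mol of the barrier at ωB97M-V/def2-TZVP in eight of ten or more of these steps: allow for as much on a next step of the class. Left as it stands, this step's 78.2 kcal/mol at M06-2X/def2-TZVP lies 3.2 kcal/mol from its barrier at ωB97M-V/def2-TZVP; with the median added the sum reads 76.0 kcal/mol and misses by 1.0 kcal/mol: within the allowance; that allowance is the span's longer side from the median: a step can lie beyond the end nearer the median and within the allowance. This step is one of the 343 steps counted.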